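Let us put the step on the board, left side and right side: `Fc1cccc([C:3]#[N+:6][S-:8])c1.CS[CH:9]=[CH2:7]>>CS[C@@H:9]1[S:8][N:6]=[C:3](c2cccc(F)c2)[CH2:7]1`.

The forecaster reasoned that the linear chain on the left should have two different ends, with C3 as the electrophilic end and S8 as the nucleophilic, electron-rich one.

As drawn, from left to right, this step is a 1,3-dipolar cycloaddition of a nitrile sulfide to an alkene.

Partner A is `Fc1cccc([C:3]#[N+:6][S-:8])c1`, which bears C3, N6 and S8, and partner B is `[CH2:7]=[CH:9]SC`, which bears C7 and C9.

Let us read the drawing slowly, as we would with a fresh marker in hand. In partner A the chain runs from C3 through N6 to S8, and C3 carries the aryl ring, with its fluorine meta to that chain. In partner B the carbon C9 carries the methylthio group, and C7 is the bare methylene end. We mark C3 and C7 in one colour and S8 and C9 in another. Two bonds form, C3-C7 and S8-C9. C7-C9 drops to a single bond. C3-N6 is drawn triple on the left and double on the right. The formal charges drawn on N6 and S8 are gone on the right. The product as drawn holds a five-membered ring.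

Now back to the forecaster's line of thought. It reasoned that the methylthio group should push density toward the far end of the alkene, so that C7 should hold the largest share of the filled orbital. The forecaster expected that filled orbital to meet the empty orbital of the dipole at C3. It argued that the C3-C7 pair should carry the main interaction, and that this carbon-carbon bond should be well on its way at the transition state. It thought that a sulfur-carbon bond would be long and soft by nature, so that S8-C9 could stand far from its final length and still contribute. The forecaster judged the dipole to be reactive and somewhat unstable, and it reasoned that an electron-rich alkene should match it well. That match should hold the barrier down. It reasoned that a strongly exothermic ring closure should place the transition state early, with both new bonds still long.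

We keep the drawing in view and turn to the calculation, one question at a time. What kind of path do we have? The path has a single stage, and the saddle point on it has a single imaginary frequency of 297i cm-1. Which motion carries that mode? Of the stretching of the two forming bonds in the imaginary mode, C3-C7 makes up 81%.

How far apart do the reacting atoms stand at the saddle point? The optimised structure has a C3-C7 distance of 2.21 Å at the transition state. The forecast of 2.15 Å for C3-C7 came out 0.06 Å too short, which counts as a hit. We look across the ring to the sulfur end, where the same structure has an S8-C9 distance of 3.00 Å. As to this second contact, the forecast of 2.65 Å for S8-C9 came out 0.35 Å too short. For scale, we write beside them a C3-C7 distance of 1.52 Å at the product end of the path and an S8-C9 distance of 1.86 Å.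

Distances are one ruler, and electrons give us another. Charges are IAO charges and bond orders are Wiberg bond orders in the IAO basis, at B3LYP-D3(BJ)/def2-SVP. The saddle point carries a bond order of 0.30 for C3-C7 at the transition state and a bond order of 0.18 for S8-C9. The two bonds that lose order stand at a bond order of 2.12 for C3-N6 and a bond order of 1.61 for C7-C9. C3-C7 has covered 30% of the way to its product bond order, and S8-C9 has covered 19% of the way to its product bond order. On average the two forming bonds stand at 24% of their change in bond order, and the same bond orders yield a synchronicity of 0.76 at the transition state. On the place of the saddle point along the path, the blind forecast that the transition state would be early holds: the transition state is early.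

That leaves the energies, and we need to fix our terms before we write any down. What follows is electronic energy at ωB97M-V/def2-TZVP on geometries from B3LYP-D3(BJ)/def2-SVP in the gas phase wherever nothing else is named, with each barrier counted from the separated molecules. What does it cost the two molecules to take on their saddle-point shapes? The electronic distortion energy of partner B at B3LYP-D3(BJ)/def2-SVP in the gas phase, 3.6 kcal/mol, is smaller than that of partner A, 12.9 kcal/mol. Set against that cost is an electronic interaction energy of -15.2 kcal/mol between the two distorted partners at the transition state at B3LYP-D3(BJ)/def2-SVP in the gas phase. What does the whole step release from one side of the board to the other? Here we write down a -54.3 kcal/mol reaction energy in electronic energy between the separate, relaxed molecules of the two sides at ωB97M-V/def2-TZVP//B3LYP-D3(BJ)/def2-SVP in the gas phase.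

And how high is the saddle point itself? Keeping the structures of the saddle point and of the minima on both sides as B3LYP-D3(BJ)/def2-SVP gave them, the barrier in electronic energy above the separated molecules in the gas phase is 6.7 kcal/mol at M06-2X/6-311+G(d,p), 7.6 kcal/mol at ωB97X-D/6-311+G(d,p) and 7.1 kcal/mol at ωB97M-V/def2-TZVP. The blind forecast of 12.0 kcal/mol for the barrier in electronic energy above the separated molecules at ωB97M-V/def2-TZVP//B3LYP-D3(BJ)/def2-SVP in the gas phase came out 4.9 kcal/mol too high.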